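In the drawing `C([N:1]1[C@H](C[C@]2(C[C@H]1CC)N(c1ccccc1)C(=O)N(C2=O)Cc1ccc([N+](=O)[O-])cc1)CC)c1ccccc1.C[CH2:5][Br:9]>>CC[C@@H]1C[C@]2(C[C@H](CC)[N@+:1]1(Cc1ccccc1)[CH2:5]C)C(=O)N(Cc1ccc([N+](=O)[O-])cc1)C(=O)N2c1ccccc1.[Br-:9]`, N1 is a ring nitrogen with three carbon neighbours and no hydrogen. One neighbour is the methylene carbon of a benzyl group; the other two are ring carbons, each bearing an ethyl group. The ring of the amine has six atoms and shares its spiro carbon with a five-membered ring that holds two carbonyl groups, a phenyl group on one nitrogen and a para-nitrobenzyl group on the other. On the partner, C5 carries a methyl group, two hydrogens and Br9. In the products N1-C5 is a new bond, C5-Br9 is lost, N1 bears a formal positive charge and Br9 stands as bromide.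

What happens here is a halide displacement at carbon by a tertiary amine.

How high is the barrier of this step? Which kind of energy is meant by that figure, and from which zero is it counted? For the discussion below, barriers count from the separate molecules, in gas-phase electronic energy, where nothing else is named. The origin of both geometries and energies is OrbMol v2, a neural network potential. For this step the calculation gives a barrier that comes to 24.2 kcal/mol above the separated molecules, in electronic energy. A single starting conformer underlies the barrier.

What becomes of that figure in free energy? The treatment of low modes after Grimme places each vibration's entropy between that of a harmonic oscillator and that of a free rotor, nearer the rotor the softer the vibration, while zero-point energy and enthalpy stay harmonic. The barrier from the separated molecules grows by 14.3 kcal/mol when free energy (1 atm, 298 K, Grimme's treatment of low modes) replaces electronic energy. The saddle point in question is the same one, now with a barrier that comes to 38.5 kcal/mol above the separated molecules, in free energy.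

From where is the barrier counted? Two partners offer a second zero beside the isolated molecules. The electronic barrier is 9.0 kcal/mol higher from the two partners' complex than from the separate molecules. With that second zero the step shows a barrier that comes to 33.2 kcal/mol above the complex of the two partners, in electronic energy. Its free-energy counterpart is a barrier that comes to 33.7 kcal/mol above the partners' complex, in free energy. The potential stands in for ωB97M-V/def2-TZVPD.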